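What has to be known at the outset is the drawing itself: `C1C[C:4](=[CH2:7])[C:5]1=[CH2:8].CCOC(=O)C[CH:9]=[O:3]>>CCOC(=O)C[C@@H:9]1[CH2:8][C:5]2=[C:4](CC2)[CH2:7][O:3]1`. C7 and C8 are methylene ends on C4 and C5, and C4 and C5 are neighbours in a four-membered ring. C9 is the aldehyde carbon, double-bonded to O3 and bearing a methylene group that carries the ethyl ester group. The step drawn here, read from left to right, is a hetero-Diels-Alder reaction of a diene with a heterodienophile. Two bonds form, C8-C9 and C7-O3. C5-C4 rises to a double bond, while C8-C5, C4-C7 and C9-O3 each drop to a single bond. The product holds a six-membered ring of C9, C8, C5, C4, C7 and O3 beside the four-membered ring.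

How hard should this be? The forecaster reasoned that the four-membered ring locks the diene in the geometry the step needs. A conformational penalty would then be avoided. The forecaster judged that the ester group should pull on the aldehyde only mildly and lower its empty orbital a little. On both counts the barrier was expected to lie a bit below that of an unactivated aldehyde.

And where should the step end? The forecaster argued that trading two pi bonds for two sigma bonds should be strongly downhill. It expected the double bond inside the four-membered ring to cost energy against the exocyclic alkenes. It thought the new carbon-oxygen single bond a weak return for a strong carbonyl double bond. These offsets should keep the energy released moderate.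

Any number needs a convention. The setting, unless another is named: electronic energy, ωB97M-V/def2-TZVP//B3LYP-D3(BJ)/def2-SVP, the gas phase, with a barrier measured from the separated molecules. The path computed for this step runs through the exo saddle point, though the endo one is lower in energy. The saddle point stands at a 25.9 kcal/mol barrier in electronic energy above the separated molecules at ωB97M-V/def2-TZVP//B3LYP-D3(BJ)/def2-SVP in the gas phase. The blind forecast of 23.0 kcal/mol for the barrier in electronic energy above the separated molecules at ωB97M-V/def2-TZVP//B3LYP-D3(BJ)/def2-SVP in the gas phase came out 2.9 kcal/mol too low.

Where can the count start besides the separated pair? The reactant end of the path is a complex of the two partners. That same saddle point carries a 31.8 kcal/mol barrier in electronic energy above the complex of the two partners at ωB97M-V/def2-TZVP//B3LYP-D3(BJ)/def2-SVP in the gas phase. Counted from the complex of the two partners the barrier in electronic energy at B3LYP-D3(BJ)/def2-SVP in the gas phase is 8.5 kcal/mol higher than counted from the separated molecules. The depth of the complex is no sharp number here: in a double-zeta basis close partners borrow each other's basis functions, and that lowers both the complex and the transition state by a few kcal/mol against the separated molecules.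

What happens when the structures stay and the level changes? Keeping the structures of the saddle point and of the minima on both sides as B3LYP-D3(BJ)/def2-SVP gave them, the barrier in electronic energy above the separated molecules in the gas phase is 20.6 kcal/mol at B3LYP-D3(BJ)/def2-SVP, 20.6 kcal/mol at PBE0-D3(BJ)/def2-TZVP, 24.5 kcal/mol at ωB97X-D/def2-SVP, 27.0 kcal/mol at ωB97X-D/def2-TZVP and 25.9 kcal/mol at ωB97M-V/def2-TZVP. How far does each of these stand from the level of the geometry? In electronic energy in the gas phase, the change from B3LYP-D3(BJ)/def2-SVP to PBE0-D3(BJ)/def2-TZVP//B3LYP-D3(BJ)/def2-SVP moves the barrier, counted from the separated molecules, by 0.0 kcal/mol: the two values count as about the same. Next, in electronic energy in the gas phase, the change from B3LYP-D3(BJ)/def2-SVP to ωB97X-D/def2-SVP//B3LYP-D3(BJ)/def2-SVP raises the barrier, counted from the separated molecules, by 3.9 kcal/mol. Then, in electronic energy in the gas phase, the change from B3LYP-D3(BJ)/def2-SVP to ωB97X-D/def2-TZVP//B3LYP-D3(BJ)/def2-SVP raises the barrier, counted from the separated molecules, by 6.4 kcal/mol.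

What does a surrounding continuum do to the count? At B3LYP-D3(BJ)/def2-SVP, in electronic energy, a conductor-like polarizable continuum model of acetonitrile in place of the gas phase moves the barrier, counted from the separated molecules, by 0.4 kcal/mol: the two values count as about the same. Again, at B3LYP-D3(BJ)/def2-SVP, in electronic energy, the SMD (solvation model based on density) continuum model of acetonitrile in place of the gas phase moves the barrier, counted from the separated molecules, by 0.3 kcal/mol: the two values count as about the same. With the second solvent, at B3LYP-D3(BJ)/def2-SVP, in electronic energy, a conductor-like polarizable continuum model of toluene in place of the gas phase moves the barrier, counted from the separated molecules, by 0.3 kcal/mol: the two values count as about the same. Once more, at B3LYP-D3(BJ)/def2-SVP, in electronic energy, the SMD (solvation model based on density) continuum model of toluene in place of the gas phase moves the barrier, counted from the separated molecules, by 0.1 kcal/mol: the two values count as about the same.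

Where does the step lead? The path closes with a -20.0 kcal/mol reaction energy in electronic energy between the minima at the two ends of the path at ωB97M-V/def2-TZVP//B3LYP-D3(BJ)/def2-SVP in the gas phase. The geometry's own level has a -16.1 kcal/mol reaction energy in electronic energy between the minima at the two ends of the path at B3LYP-D3(BJ)/def2-SVP in the gas phase. The step delivers a -26.0 kcal/mol reaction energy in electronic energy between the separate, relaxed molecules of the two sides at ωB97M-V/def2-TZVP//B3LYP-D3(BJ)/def2-SVP in the gas phase. The blind forecast of -19.0 kcal/mol for the reaction energy in electronic energy between the separate, relaxed molecules of the two sides at ωB97M-V/def2-TZVP//B3LYP-D3(BJ)/def2-SVP in the gas phase came out 7.0 kcal/mol too high.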